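In the step as drawn, `C1CC1/[CH:3]=[CH:5]/[CH:9]=[CH2:6].NC(=O)[CH:4]=[CH2:1]>>NC(=O)[C@@H:4]1[CH2:6][CH:9]=[CH:5][C@@H:3](C2CC2)[CH2:1]1`, the cyclopropyl group sits on C3, one end of the chain C3, C5, C9, C6, and the other end, C6, is a methylene end carrying no substituent. The carbamoyl group sits on C4 of the other molecule, and its neighbour C1 is a methylene end as well. As drawn, from left to right, this step is a Diels-Alder reaction. The drawing pairs C6 with C4 and C3 with C1, so C6-C4 and C3-C1 are the two new bonds. C9-C5 rises to a double bond, while C6-C9, C5-C3 and C4-C1 each drop to a single bond. In the product the two groups stand on a six-membered ring, on C4 and C3, with C1 between them.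

The structures come from B3LYP-D3(BJ)/def2-SVP. The exo saddle point, with the reacting atoms in a ring of six atoms, and the minima on both sides were optimised there in the gas phase, and every other level in this discussion is a single point on those structures. Two questions are open. In which direction, and by how much, does each single point shift the barrier away from the value at the level of the geometry? And how high is the barrier at each level once those shifts are known? Unless the sentence names something else, read every energy as electronic energy at B3LYP-D3(BJ)/def2-SVP in the gas phase and every barrier as measured from the separated molecules.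

Begin with the shifts. In electronic energy in the gas phase, the change from B3LYP-D3(BJ)/def2-SVP to B3LYP/6-31G(d)//B3LYP-D3(BJ)/def2-SVP raises the barrier, counted from the separated molecules, by 10.4 kcal/mol. What does the dispersion term contribute within the level of the geometry? At B3LYP-D3(BJ)/def2-SVP, in electronic energy, the D3(BJ) dispersion term lowers the barrier, counted from the separated molecules, by 10.7 kcal/mol. Two further functionals remain, each with its own basis set. In electronic energy in the gas phase, the change from B3LYP-D3(BJ)/def2-SVP to M06-2X/6-311+G(d,p)//B3LYP-D3(BJ)/def2-SVP raises the barrier, counted from the separated molecules, by 3.3 kcal/mol. Then, in electronic energy in the gas phase, the change from B3LYP-D3(BJ)/def2-SVP to ωB97M-V/def2-TZVP//B3LYP-D3(BJ)/def2-SVP raises the barrier, counted from the separated molecules, by 5.9 kcal/mol.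

The barriers themselves come in the same sequence of levels, with one further single point in their midst. Keeping the structures of the saddle point and of the minima on both sides as B3LYP-D3(BJ)/def2-SVP gave them, the barrier in electronic energy above the separated molecules in the gas phase is 11.1 kcal/mol at B3LYP-D3(BJ)/def2-SVP, 21.5 kcal/mol at B3LYP/6-31G(d), 21.8 kcal/mol at B3LYP/def2-SVP, 14.4 kcal/mol at M06-2X/6-311+G(d,p) and 17.0 kcal/mol at ωB97M-V/def2-TZVP.

Now the energy of the step as a whole, taken between its two ends. The calculation places it at a reaction energy of -42.7 kcal/mol at B3LYP-D3(BJ)/def2-SVP in the gas phase, in electronic energy, between the separate, relaxed molecules of the two sides. Single points on the same minima yield a reaction energy of -33.3 kcal/mol at B3LYP/6-31G(d)//B3LYP-D3(BJ)/def2-SVP in the gas phase, in electronic energy, between the separate, relaxed molecules of the two sides and a reaction energy of -33.6 kcal/mol at B3LYP/def2-SVP//B3LYP-D3(BJ)/def2-SVP in the gas phase, in electronic energy, between the separate, relaxed molecules of the two sides. The two remaining single points carry a reaction energy of -44.4 kcal/mol at M06-2X/6-311+G(d,p)//B3LYP-D3(BJ)/def2-SVP in the gas phase, in electronic energy, between the separate, relaxed molecules of the two sides and a reaction energy of -44.5 kcal/mol at ωB97M-V/def2-TZVP//B3LYP-D3(BJ)/def2-SVP in the gas phase, in electronic energy, between the separate, relaxed molecules of the two sides.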